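For `Fc1cc(F)cc(-[n:6]2[n:2][n:4][c:7](-c3ccccc3)[n:3]2)c1>>Fc1cc(F)cc([N-:6][N+:3]#[C:7]c2ccccc2)c1.[N:2]#[N:4]`, the bonds to track are C7-N4 and N6-N2, which break, and C7-N3 and N2-N4, which end up drawn as triple bonds. The step drawn here, read from left to right, is a loss of dinitrogen from a 2,5-disubstituted tetrazole to a nitrile imine.

Start with the reactant. It has one five-membered ring of four nitrogens and one carbon, and reading round it gives N6, N2, N4, C7, N3 and back to N6. Two ring atoms carry substituents. N6 bears an aryl ring with two fluorines, both meta to the ring carbon attached to N6. C7 bears a plain phenyl ring. N2, N4 and N3 have their two ring neighbours and nothing else, and no ring atom carries a hydrogen. The two six-membered rings hold no labelled atoms, and they stay as drawn on both sides of the arrow, fluorines included.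

Now the bond changes. With C7-N4 and N6-N2 broken, the five-membered ring opens at two places and falls into two fragments. One fragment is the pair N2 and N4, which leaves as neutral dinitrogen with a triple bond between its two atoms. The other is an open chain running from N6 through N3 to C7. New in that chain: C7-N3 is drawn as a triple bond, N3 bears a formal plus charge, and N6 bears a formal minus charge beside its aryl ring. No pair of atoms that stands apart in the reactant is bonded in the products.

Gas phase, electronic energies, barriers from the reactant at its lowest located minimum; the geometries come from B3LYP-D3(BJ)/def2-SVP. 37.1 kcal/mol at B3LYP-D3(BJ)/def2-SVP, 45.3 kcal/mol at ωB97M-V/def2-TZVP: this step's barrier moves by +8.2 kcal/mol between the two. Of its class 125 steps are computed alike: for them that move has a median of +7.9 kcal/mol, and eight of ten lie between +6.8 kcal/mol and +9.0 kcal/mol: this step lies inside that span. For a next step of this class computed alike: add the class's median to the barrier at B3LYP-D3(BJ)/def2-SVP and allow for 1.1 kcal/mol: so near the sum came to the barrier at ωB97M-V/def2-TZVP in eight of ten or more of these steps. Tried on this step: 45.0 kcal/mol expected, 45.3 kcal/mol found at ωB97M-V/def2-TZVP: off by 0.3 kcal/mol, inside the allowance.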